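`CCC(=O)c1ccccc1[C:8]1=[CH:9][C:7](=[O:2])[C:3](=[O:6])[O:1]1`

I start with what is drawn. The ring has five atoms: O1, C3, C7, C9 and C8. C3 carries the carbonyl oxygen O6 and sits between O1 and C7. C7 carries the carbonyl oxygen O2. C9 carries one hydrogen and is double-bonded to C8. C8 carries an aryl ring, and that aryl ring has a propanoyl group in the ortho position.

Here is the step: `CCC(=O)c1ccccc1[C:8]1=[CH:9][C:7](=[O:2])[C:3](=[O:6])[O:1]1>>CCC(=O)c1ccccc1[C:8]([CH:9]=[C:7]=[O:2])=[O:1].[C-:3]#[O+:6]`. The step drawn here, read from left to right, is a loss of carbon monoxide from a furan-2,3-dione to an alpha-oxoketene.

I read the bonds off the drawing. Two bonds break: O1-C3 and C3-C7. C3 leaves with O6. O1-C8 rises to a double bond. C7-C9 rises to a double bond. C9-C8 drops to a single bond.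

What should this cost? The forecaster reasoned that adjacent ring carbonyls were weak and prone to extrude carbon monoxide. It expected the electrons of the breaking bonds to flow smoothly into the products. It reasoned that the aryl group and the ring enol ester already supplied the conjugation of the product. From this it guessed a figure for the barrier.

And the energy of the whole step? The forecaster reasoned that two bonds were lost while only the triple bond of carbon monoxide and the ketene were gained. It thought the strong bond of carbon monoxide should offset part of the cost. It expected the step to end uphill in electronic energy.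

Now I need a convention. From here on, the level is ωB97M-V/def2-TZVP//B3LYP-D3(BJ)/def2-SVP in the gas phase and the energies are given in electronic energy, unless something else is named; a barrier is counted from the reactant at its lowest located minimum.

I commit to the bare climb. The calculation gives a 27.2 kcal/mol barrier in electronic energy above the reactant at its lowest located minimum at ωB97M-V/def2-TZVP//B3LYP-D3(BJ)/def2-SVP in the gas phase. The blind forecast of 32.0 kcal/mol for the barrier in electronic energy above the reactant at its lowest located minimum at ωB97M-V/def2-TZVP//B3LYP-D3(BJ)/def2-SVP in the gas phase was 4.8 kcal/mol too high.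

Next I change the kind of energy and keep the saddle point. Adding the zero-point term, I get a 24.7 kcal/mol barrier in electronic energy with zero-point energy above the reactant at its lowest located minimum at ωB97M-V/def2-TZVP//B3LYP-D3(BJ)/def2-SVP in the gas phase. One step on, I have a 25.3 kcal/mol barrier in enthalpy above the reactant at its lowest located minimum at ωB97M-V/def2-TZVP//B3LYP-D3(BJ)/def2-SVP in the gas phase. Then comes a 23.9 kcal/mol barrier in free energy (harmonic, 1 atm) above the reactant at its lowest located minimum at ωB97M-V/def2-TZVP//B3LYP-D3(BJ)/def2-SVP in the gas phase. Now the low modes: here I find a 24.1 kcal/mol barrier in free energy (low modes after Grimme, 1 atm) above the reactant at its lowest located minimum at ωB97M-V/def2-TZVP//B3LYP-D3(BJ)/def2-SVP in the gas phase.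

One choice remains. The standard state says at what pressure or concentration each species is counted in the free energy, a fixed pressure for a gas and a fixed molar concentration for a dissolved species. Changing it, I get a 23.9 kcal/mol barrier in free energy (harmonic, 1 M) above the reactant at its lowest located minimum at ωB97M-V/def2-TZVP//B3LYP-D3(BJ)/def2-SVP in the gas phase. With the low modes treated as before, I have a 24.1 kcal/mol barrier in free energy (low modes after Grimme, 1 M) above the reactant at its lowest located minimum at ωB97M-V/def2-TZVP//B3LYP-D3(BJ)/def2-SVP in the gas phase.

Now I hold the geometries still and change the level. The barrier in electronic energy above the reactant at its lowest located minimum in the gas phase, always with the saddle point and the minima on both sides as optimised at B3LYP-D3(BJ)/def2-SVP, comes to 28.1 kcal/mol at B3LYP-D3(BJ)/def2-SVP, 34.5 kcal/mol at PBE0-D3(BJ)/def2-SVP, 28.4 kcal/mol at ωB97X-D/6-311+G(d,p), 29.0 kcal/mol at ωB97X-D/def2-TZVP and 27.2 kcal/mol at ωB97M-V/def2-TZVP. I check each shift against the level of the geometries. To begin with, in electronic energy in the gas phase, the change from B3LYP-D3(BJ)/def2-SVP to PBE0-D3(BJ)/def2-SVP//B3LYP-D3(BJ)/def2-SVP raises the barrier, counted from the reactant at its lowest located minimum, by 6.4 kcal/mol. Next, in electronic energy in the gas phase, the change from B3LYP-D3(BJ)/def2-SVP to ωB97X-D/6-311+G(d,p)//B3LYP-D3(BJ)/def2-SVP moves the barrier, counted from the reactant at its lowest located minimum, by 0.3 kcal/mol, which counts as about the same. Then, in electronic energy in the gas phase, the change from B3LYP-D3(BJ)/def2-SVP to ωB97X-D/def2-TZVP//B3LYP-D3(BJ)/def2-SVP moves the barrier, counted from the reactant at its lowest located minimum, by 0.9 kcal/mol, which counts as about the same.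

Last, where the step leads. I note a reaction energy of 17.0 kcal/mol in electronic energy between the minima at the two ends of the path at B3LYP-D3(BJ)/def2-SVP in the gas phase. I take a reaction energy of 10.8 kcal/mol in electronic energy between the minima at the two ends of the path at ωB97M-V/def2-TZVP//B3LYP-D3(BJ)/def2-SVP in the gas phase. I also find a reaction energy of 13.7 kcal/mol in electronic energy between the separate, relaxed molecules of the two sides at ωB97M-V/def2-TZVP//B3LYP-D3(BJ)/def2-SVP in the gas phase. The blind forecast of 8.0 kcal/mol for the reaction energy in electronic energy between the separate, relaxed molecules of the two sides at ωB97M-V/def2-TZVP//B3LYP-D3(BJ)/def2-SVP in the gas phase was 5.7 kcal/mol too low.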